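`CC[C:2](CC)([CH2:7]C#N)[Se@@:3](C)=[O:4]`

We start with the bonds that have to change, and the labels tell us which: H7-O4 forms, H7-C7 breaks and C2-Se3 breaks, in `CC[C:2](CC)([CH2:7]C#N)[Se@@:3](C)=[O:4]>>CC[C:2](CC)=[CH:7]C#N.C[Se:3][OH:4]`. As drawn, from left to right, this step is a selenoxide syn elimination.

Let us read the left side slowly. C2 carries two ethyl groups besides C7 and Se3. Se3 carries a methyl group and O4, drawn with a double bond. C7 carries H7 and the cyano group. So H7 starts on carbon and ends on O4, and O4 stays on Se3. On the right side, C7-C2 rises to a double bond and Se3-O4 drops to a single bond. Two separate molecules stand there: `CC[C:2](=[CH:7]C#N)CC`, with the cyano group still on C7, and `C[Se:3][OH:4]`, with the methyl group still on Se3.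

The saddle point and the minima on both sides are optimised at B3LYP-D3(BJ)/def2-SVP, and each other level is a single point on those geometries. That leaves us with open questions. How high does the barrier stand at the geometry's own level? What do the other levels give for it? What do the three levels give for the reaction energy? And how far apart do the barriers lie, level by level?

What follows is electronic energy at B3LYP-D3(BJ)/def2-SVP in the gas phase, with each barrier counted from the reactant at its lowest located minimum, wherever nothing else is named. For the step as we have drawn it, the calculation gives a barrier that comes to 14.3 kcal/mol in electronic energy above the reactant at its lowest located minimum at B3LYP-D3(BJ)/def2-SVP in the gas phase. With a change of basis set alone, on those same geometries, we read a barrier that comes to 16.8 kcal/mol in electronic energy above the reactant at its lowest located minimum at B3LYP-D3(BJ)/def2-TZVP//B3LYP-D3(BJ)/def2-SVP in the gas phase. With a change of functional alone, again on those geometries, we arrive at a barrier that comes to 18.3 kcal/mol in electronic energy above the reactant at its lowest located minimum at ωB97X-D/def2-SVP//B3LYP-D3(BJ)/def2-SVP in the gas phase.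

Now the energy of the two sides, which we take for the three levels in the same order. For the whole step we write down a reaction energy that comes to -1.9 kcal/mol in electronic energy between the separate, relaxed molecules of the two sides at B3LYP-D3(BJ)/def2-SVP in the gas phase. With the change of basis set, the board carries a reaction energy that comes to -2.8 kcal/mol in electronic energy between the separate, relaxed molecules of the two sides at B3LYP-D3(BJ)/def2-TZVP//B3LYP-D3(BJ)/def2-SVP in the gas phase. With the change of functional, we note a reaction energy that comes to -2.1 kcal/mol in electronic energy between the separate, relaxed molecules of the two sides at ωB97X-D/def2-SVP//B3LYP-D3(BJ)/def2-SVP in the gas phase.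

Now we put each of the other levels beside the geometry's own level, in that order. Set against B3LYP-D3(BJ)/def2-SVP, B3LYP-D3(BJ)/def2-TZVP//B3LYP-D3(BJ)/def2-SVP raises the barrier, counted from the reactant at its lowest located minimum, by 2.5 kcal/mol; both barriers are in electronic energy in the gas phase. We turn to the remaining level. Set against B3LYP-D3(BJ)/def2-SVP, ωB97X-D/def2-SVP//B3LYP-D3(BJ)/def2-SVP raises the barrier, counted from the reactant at its lowest located minimum, by 4.0 kcal/mol; both barriers are in electronic energy in the gas phase.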